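The five-membered ring of `C[C@@H:5]1[CH:8]=[C:4](Cl)[CH2:3][C:7]1=[O:9]` holds one carbonyl group, one carbon-carbon double bond and two substituents. The methyl group sits on C5, the one stereocentre as drawn, and C5 is bonded directly to the carbonyl carbon C7. The chlorine sits on C4, one end of the ring double bond, whose other end is C8. C8 carries a single hydrogen and links that double bond to C5. On the other side of C7 stands C3, a methylene carbon that joins C7 to C4. O9 is the carbonyl oxygen on C7.

The step as drawn is `C[C@@H:5]1[CH:8]=[C:4](Cl)[CH2:3][C:7]1=[O:9]>>C/[CH:5]=[CH:8]/[C:4](Cl)=[CH2:3].[C-:7]#[O+:9]`. The step drawn here, read from left to right, is a cheletropic loss of carbon monoxide from a cyclic ketone to a diene. C5-C7 and C3-C7 break, and C7 leaves the ring with O9 as carbon monoxide, `[C-]#[O+]`. What remains is the open diene `[CH2:3]=[C:4](Cl)/[CH:8]=[CH:5]/C`, which keeps the methyl group on C5 and the chlorine on C4. In that diene C5-C8 rises to a double bond, C4-C3 rises to a double bond, and C8-C4 drops to a single bond; in the carbon monoxide, C7-O9 rises to a triple bond.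

From the structures alone one would expect a costly step. The forecaster reasoned that two carbon-carbon bonds would have to stretch a long way before the diene and the leaving fragment paid anything back. It expected the chlorine on C4 to stabilise the developing diene mildly and to lower the barrier a little. The forecaster argued that the methyl group would make C5 a better place for radical or partial positive character; it expected C5-C7 to stretch ahead of C3-C7. The forecaster judged the step to be endothermic in electronic energy, and it concluded that the transition state should be central. It expected a single transition state to connect directly to the products, so the path would run in one stage.

The path can now be followed from its reactant end toward its product end. Throughout, energies are given in electronic energy at B3LYP-D3(BJ)/def2-SVP in the gas phase, unless something else is named, and a barrier is counted from the minimum at the reactant end of the path. In what comes below, by bond order is meant the Wiberg bond order in the IAO basis. The atoms to watch are C7 and its two ring neighbours, C5 and C3. The place to look is the pair of bonds that hold C7 in the ring. On the climb, at 24% of the stretch of the path in which the bonds change the electronic energy at B3LYP-D3(BJ)/def2-SVP in the gas phase is 35.3 kcal/mol above the minimum at the reactant end of the path, with C5-C7 at 1.84 Å (bond order 0.75), C3-C7 at 1.76 Å (0.80).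

The next question concerns the top of the climb. Where does the transition state lie on this stretch? The transition state comes at 52% of the stretch of the path in which the bonds change. The height of that saddle point comes out as a barrier in electronic energy above the minimum at the reactant end of the path at B3LYP-D3(BJ)/def2-SVP in the gas phase that comes to 51.6 kcal/mol. Beside it stands a barrier in electronic energy above the minimum at the reactant end of the path at ωB97M-V/def2-TZVP//B3LYP-D3(BJ)/def2-SVP in the gas phase that comes to 54.3 kcal/mol. As to the height of the barrier, the blind forecast of 47.0 kcal/mol for the barrier in electronic energy above the minimum at the reactant end of the path at B3LYP-D3(BJ)/def2-SVP in the gas phase lies 4.6 kcal/mol under the calculated value. The blind forecast that the transition state would be central holds: judged by how far the bond changes have come, the transition state is central.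

Do C5-C7 and C3-C7 change together, or one after the other? Each bond can be placed on the stretch by the moment at which its change is part done. C5-C7 reaches half of its change at 47% of the stretch of the path in which the bonds change, and C3-C7 reaches half of its change at 48% of that stretch. At the saddle point itself, C5-C7 and C3-C7 are about equally far along at the transition state. Turning to the sequence, the blind forecast that C5-C7 would change before C3-C7 along the path stays open: the calculation does not settle it.

Past the saddle point, the same pair of bonds is again what there is to look at, now with C7 and O9 leaving the remaining carbon chain. Near the far side of the stretch, at 98% of the stretch of the path in which the bonds change the electronic energy at B3LYP-D3(BJ)/def2-SVP in the gas phase is 35.3 kcal/mol above the minimum at the reactant end of the path, with C5-C7 at 2.61 Å (bond order 0.06), C3-C7 at 2.68 Å (0.06).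

The point at 98% of that stretch is not the path's end: its energy stands 8.5 kcal/mol above the minimum at the product end of the path. The step as a whole carries a 26.8 kcal/mol reaction energy in electronic energy between the minima at the two ends of the path at B3LYP-D3(BJ)/def2-SVP in the gas phase. The blind forecast that the path would run in one stage holds: the path runs in one stage.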